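`CC/[CH:2]=[CH:8]/C(=[OH+])/[CH:1]=[CH:9]/C`

Bonds to keep straight for this one: C9-C2, C9-C1 and C8-C2, all three in `CC/[CH:2]=[CH:8]/C(=[OH+])/[CH:1]=[CH:9]/C>>CC[C@H:2]1[C@H:9](C)[CH+:1]C(O)=[CH:8]1`. The step drawn here, read from left to right, is a Nazarov cyclisation.

Left side to begin with. The reactant is an open-chain cation of eight carbons. Its middle carbon carries no label in the drawing, so I'll just call it the central carbon. It holds the oxygen by a double bond, and that oxygen has one hydrogen and the formal positive charge. On one flank of the central carbon sits C8, double-bonded to C2; on the other flank sits C1, double-bonded to C9. So the central carbon has an alkene arm on each side, and both double bonds are drawn trans. The arms differ at their ends: C2 carries an ethyl group and one hydrogen, C9 a methyl group and one hydrogen. C8 and C1 each carry one hydrogen and are bonded to the central carbon.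

Now the right side. The product is a five-membered carbocycle, still a cation. Going round it: C2, C9, C1, the central carbon, C8, and back to C2. C9-C2 forms: this is the new bond, and it joins the two arm ends, the carbon with the ethyl group to the carbon with the methyl group. C9-C1 drops to a single bond, and C8-C2 drops to a single bond. C2 and C9 are now neighbouring ring carbons, each with one hydrogen and its alkyl group, and both are drawn as stereocentres. The oxygen is drawn as a hydroxyl group on the central carbon, which has a double bond to C8 in this structure. The formal positive charge is drawn on C1, which still has its one hydrogen. One bond forms and the chain stays in one piece. Every atom of the reactant is still there, so the product is an isomer of it, with the same single positive charge.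

How far a bond has come means the share that it has made of its change in Wiberg bond order between the path's two ends; energies are electronic, at B3LYP-D3(BJ)/def2-SVP, in the gas phase, counted from the minimum at the reactant end of the path. 23.2 kcal/mol is the barrier, +12.1 kcal/mol the reaction energy. The saddle point in numbers: C9-C2 1.98 Å (bond order 0.49). The 139 steps of its class, computed alike, have a median of 41% for how far the forming bond has come at the saddle point, and eight of ten lie between 33% and 51%; here it is 49%: this step lies inside that span. Up to a reaction energy of -5.5 kcal/mol, their median, these steps make up the half with the lower reaction energies, with saddle points at a median of 36%; the other half at 46%: in this class the bonds have come less far at the saddle points of the steps with the lower reaction energies; this step is of the half with the higher reaction energies. Three classes, computed alike and ordered by their median reaction energies, each with that median and, behind it, the median of how far the bonds have come at its saddle points: 231 steps of the kind a diimide reduction of an alkene: -71.4 kcal/mol, 21%; 56 steps of the kind a 1,3-dipolar cycloaddition of a diazo compound to a thiocarbonyl group: -22.0 kcal/mol, 32%; this step's own class, 139 steps: -5.5 kcal/mol, 41%. In this step's class the bonds have come within 10 points of the class's median in eight of ten or more of the steps: so much to allow for on a next step of the class; less far the lower that next step's reaction energy.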